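Student: I keep drawing the opening of this ring in two ways; what should I compare?

Tutor: When `C[C@H]1CC(c2ccc([N+](=O)[O-])cc2)=N1` opens, which has the lower barrier, the path to the Z-imine or the path to the E-imine? Let us get there slowly, starting from the drawing.

The starting molecule is a four-membered ring with one nitrogen in it and one carbon-nitrogen double bond. With labels it reads `C[C@H:2]1[CH2:5][C:4](c2ccc([N+](=O)[O-])cc2)=[N:8]1`. C2 carries the methyl group, C4 carries the nitrophenyl group, C5 is the ring's methylene, and N8 links C2 to C4.

Now open the ring. C5-C2 breaks. C5-C4 rises to a double bond, N8-C2 rises to a double bond, and C4-N8 drops to a single bond. The chain that comes out runs from the methyl group through C2, N8 and C4 to a methylene end at C5. No atom leaves and none arrives, so reactant and product are isomers.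

Both paths make exactly these changes on exactly these atoms. The fork lies in the name of the new imine. The Z-imine `[CH2:5]=[C:4](/[N:8]=[CH:2]\C)c1ccc([N+](=O)[O-])cc1` has the methyl group and C4 on the same side of N8-C2, and the E-imine `C=C(/N=C/C)c1ccc([N+](=O)[O-])cc1` has them on opposite sides.

Three things are open. How stretched is the breaking bond at each transition state? How high is each barrier? And how do the two products stand against the reactant?

Start with the breaking bond. One optimised saddle point has a C5-C2 distance of 2.16 Å at the Z-imine transition state, and the other has a C5-C2 distance of 2.11 Å at the E-imine transition state.

Next come the heights, and what follows is electronic energy at ωB97M-V/def2-TZVP on geometries from B3LYP-D3(BJ)/def2-SVP in the gas phase wherever nothing else is named, with each barrier counted from the reactant at its lowest located minimum. The two paths share their starting structure. Set side by side, from the Z-imine path to the E-imine path the barrier in electronic energy above the reactant at its lowest located minimum at ωB97M-V/def2-TZVP//B3LYP-D3(BJ)/def2-SVP in the gas phase goes down by 6.9 kcal/mol, from 41.5 kcal/mol to 34.6 kcal/mol. For your question, then, the E-imine path is favoured over the Z-imine path, of the paths computed.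

Now back to the saddle points themselves. How far have the changing bonds come at each one? In this calculation the bond orders are of Wiberg's kind, in the IAO basis, at B3LYP-D3(BJ)/def2-SVP, and the transition state is central in both paths. Where do the two structures part? Look again at the breaking bond: C5-C2 at the E-imine transition state, 2.11 Å, is shorter than that bond at the Z-imine transition state, 2.16 Å.

And the products against the reactant? The reaction energy in electronic energy between the separate, relaxed molecules of the two sides at ωB97M-V/def2-TZVP//B3LYP-D3(BJ)/def2-SVP in the gas phase on the E-imine path, -1.5 kcal/mol, is lower than that on the Z-imine path, 0.9 kcal/mol.

Last comes the pair of barriers from the method behind the geometries: the barrier in electronic energy above the reactant at its lowest located minimum at B3LYP-D3(BJ)/def2-SVP in the gas phase on the E-imine path, 31.8 kcal/mol, is lower than that on the Z-imine path, 38.0 kcal/mol.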